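Start with what sits on the two carbons that react. In `COC(=O)[C:7](C#N)=[N+:6]=[N-:8]`, C7 carries a methyl ester and a cyano group, and it is the carbon end of the chain C7, N6, N8. In `[N:4]#[C:1]c1ncco1`, C1 is the carbon of a cyano group, with N4 as the nitrogen of that same group. C1 hangs on an oxazole ring, at the ring carbon between the oxygen and the nitrogen. The whole change as drawn is `COC(=O)[C:7](C#N)=[N+:6]=[N-:8].c1coc([C:1]#[N:4])n1>>COC(=O)[C@:7]1(C#N)[N:6]=[N:8][N:4]=[C:1]1c1ncco1`. As drawn, from left to right, this step is a 1,3-dipolar cycloaddition of a diazo compound to a cyano group.

Read the drawing bond by bond. C7-C1 forms and N8-N4 forms, and the new ring runs C7, N6, N8, N4, C1 and back to C7. C7-N6 drops to a single bond. C1-N4 is a triple bond on the left and a double bond on the right. N6-N8 is drawn double on both sides. The oxazole ring, the ester and the cyano group on C7 all come through the drawing untouched, and every atom on the left turns up on the right. In the new ring, C1 keeps the oxazole, and C7 holds the ester and the cyano group beside its two ring bonds.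

Two things remain open for anyone planning this step: how high the path climbs, and where along it the transition state lies. Unless something else is named, barriers are counted from the complex of the two partners and given in electronic energy, in the gas phase, at B3LYP-D3(BJ)/def2-SVP. Likewise, the charges are IAO charges and the bond orders are of Wiberg's kind, in the IAO basis.

Look at the two gaps that have to close, C7-C1 and N8-N4: at 1% of the stretch of the path in which the bonds change, the electronic energy at B3LYP-D3(BJ)/def2-SVP in the gas phase is 16.4 kcal/mol above the complex of the two partners, with C7-C1 at 2.53 Å (bond order 0.06), N8-N4 at 2.48 Å (0.04).

How high is the top of this path? The climb comes to a barrier of 31.0 kcal/mol above the complex of the two partners, in electronic energy at B3LYP-D3(BJ)/def2-SVP in the gas phase. Beside it stands a barrier of 32.3 kcal/mol above the complex of the two partners, in electronic energy at ωB97M-V/def2-TZVP//B3LYP-D3(BJ)/def2-SVP in the gas phase.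

Where does the transition state lie? The transition state is reached at 46% of the stretch of the path in which the bonds change.

Is that early or late? Early or late is judged here by the bond orders: on average the two forming bonds have come 41% of their way at the transition state (early under 40%, late over 60%), which makes it central; the place on the way, in per cent of the stretch, is a second measure. The path has a single stage.

Then back to the same two gaps, C7-C1 and N8-N4: at 50% of the stretch of the path in which the bonds change, the electronic energy at B3LYP-D3(BJ)/def2-SVP in the gas phase is 30.8 kcal/mol above the complex of the two partners, with C7-C1 at 1.92 Å (bond order 0.51), N8-N4 at 2.09 Å (0.40).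

At 50% of that stretch the path is not yet at its end: the energy there lies 22.5 kcal/mol above the minimum at the product end of the path. The step as a whole comes out with a reaction energy of 8.3 kcal/mol between the minima at the two ends of the path, in electronic energy at B3LYP-D3(BJ)/def2-SVP in the gas phase.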